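What stands on the reacting atoms? The reaction as drawn is `CC(=O)/[CH:9]=[CH:3]/[CH:7]=[CH2:6].FC[CH:2]=[O:5]>>CC(=O)[C@@H:9]1[CH:3]=[CH:7][CH2:6][O:5][C@@H:2]1CF`. In `CC(=O)/[CH:9]=[CH:3]/[CH:7]=[CH2:6]` the chain runs C9, C3, C7, C6, with an acetyl group on C9 and a bare methylene end at C6. In `FC[CH:2]=[O:5]` the aldehyde carbon C2 carries a fluoromethyl group and is double-bonded to O5.

Which bonds change? The product `CC(=O)[C@@H:9]1[CH:3]=[CH:7][CH2:6][O:5][C@@H:2]1CF` holds a six-membered ring. C9-C2 is a new bond, and C6-O5 is a new bond. C3-C7 rises to a double bond. C9-C3 drops to a single bond, C7-C6 drops to a single bond, and C2-O5 drops to a single bond. The step drawn here, read from left to right, is a hetero-Diels-Alder reaction of a diene with a heterodienophile.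

How high should the climb be from the structures alone? The forecaster reasoned that the acetyl group on C9 would make the diene a weak nucleophile toward the carbonyl carbon. It reasoned that the fluoromethyl group would make the carbonyl more electrophilic and its oxygen a poorer donor toward C6. The forecaster concluded that neither partner would be well set up to donate to the other. The barrier should therefore sit above that of an unactivated carbon diene with a plain alkene.

What should the balance of the whole step be? The forecaster thought two new sigma bonds would be a solid gain. It expected the spent carbonyl pi bond to pay back part of that gain. The lost conjugation of the acetyl group with the diene should pay back a further part, and the new ring should cost a little too. The net release should stay short of what an all-carbon cycloaddition would give.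

So how high is the barrier? Unless something else is named, an energy here is an electronic energy at ωB97M-V/def2-TZVP on geometries from B3LYP-D3(BJ)/def2-SVP in the gas phase and a barrier is counted from the separated molecules. The calculation finds a barrier of 22.2 kcal/mol at ωB97M-V/def2-TZVP//B3LYP-D3(BJ)/def2-SVP in the gas phase, in electronic energy, above the separated molecules. The blind forecast of 30.0 kcal/mol for the barrier in electronic energy above the separated molecules at ωB97M-V/def2-TZVP//B3LYP-D3(BJ)/def2-SVP in the gas phase was 7.8 kcal/mol too high.

Does that figure depend on the level of theory? With the saddle point and the minima on both sides kept as optimised at B3LYP-D3(BJ)/def2-SVP, the barrier in electronic energy above the separated molecules in the gas phase comes to 16.1 kcal/mol at B3LYP-D3(BJ)/def2-SVP, 21.6 kcal/mol at B3LYP-D3(BJ)/def2-TZVP, 14.1 kcal/mol at PBE0-D3(BJ)/def2-SVP, 23.0 kcal/mol at ωB97X-D/6-311+G(d,p) and 22.2 kcal/mol at ωB97M-V/def2-TZVP. Set against the level of the geometry, from B3LYP-D3(BJ)/def2-SVP to B3LYP-D3(BJ)/def2-TZVP//B3LYP-D3(BJ)/def2-SVP the barrier, counted from the separated molecules, rises by 5.5 kcal/mol; both barriers are in electronic energy in the gas phase. In the same comparison, from B3LYP-D3(BJ)/def2-SVP to PBE0-D3(BJ)/def2-SVP//B3LYP-D3(BJ)/def2-SVP the barrier, counted from the separated molecules, falls by 2.0 kcal/mol; both barriers are in electronic energy in the gas phase. The remaining comparison runs alike: from B3LYP-D3(BJ)/def2-SVP to ωB97X-D/6-311+G(d,p)//B3LYP-D3(BJ)/def2-SVP the barrier, counted from the separated molecules, rises by 6.9 kcal/mol; both barriers are in electronic energy in the gas phase.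

Where does the step lead? The path ends with a reaction energy of -19.7 kcal/mol at ωB97M-V/def2-TZVP//B3LYP-D3(BJ)/def2-SVP in the gas phase, in electronic energy, between the minima at the two ends of the path. The geometry's own level gives a reaction energy of -16.9 kcal/mol at B3LYP-D3(BJ)/def2-SVP in the gas phase, in electronic energy, between the minima at the two ends of the path. The two sides also show a reaction energy of -26.5 kcal/mol at ωB97M-V/def2-TZVP//B3LYP-D3(BJ)/def2-SVP in the gas phase, in electronic energy, between the separate, relaxed molecules of the two sides. The blind forecast of -17.0 kcal/mol for the reaction energy in electronic energy between the separate, relaxed molecules of the two sides at ωB97M-V/def2-TZVP//B3LYP-D3(BJ)/def2-SVP in the gas phase was 9.5 kcal/mol too high.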